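The drawing to start from is `C[C:3](=O)[O:7]/[CH:6]=[C:5](/OC(F)(F)F)[C:4](C)=[O:2]>>C[C:3](=O)[O:2]/[C:4](C)=[C:5](/OC(F)(F)F)[CH:6]=[O:7]`. On the left, an acetyl group sits on O7 through its carbonyl carbon C3, and O7 is attached to C6, the alkene carbon that carries a hydrogen. C6 is double-bonded to C5. C5 carries the trifluoromethoxy group and is joined to C4, a ketone carbon with a methyl group and the carbonyl oxygen O2. On the right, the acetyl group stands on O2, the methyl group is still on C4 and the trifluoromethoxy group is still on C5. The O2-C3 bond forms and the O7-C3 bond breaks. C6-O7 rises to a double bond, which leaves an aldehyde at C6, and C4-C5 rises to a double bond. O2-C4 drops to a single bond, and so does C5-C6.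

The step drawn here, read from left to right, is a 1,5-shift of an acyl group between the two oxygens of an enol ester of a 1,3-dicarbonyl compound.

How high is the barrier for this step, and what reaction energy goes with it? How far do those two numbers differ from one level of theory to another? The saddle point and the minima on both sides were optimised at B3LYP-D3(BJ)/def2-SVP, and each other level here is a single point on those geometries.

Unless something else is named, an energy here is an electronic energy at B3LYP-D3(BJ)/def2-SVP in the gas phase, and a barrier is counted from the reactant at its lowest located minimum. For this step the calculation gives a 13.8 kcal/mol barrier above the reactant at its lowest located minimum, in electronic energy at B3LYP-D3(BJ)/def2-SVP in the gas phase. Beside it stands a reaction energy between the reactant and the product, each at its lowest located minimum, in electronic energy at B3LYP-D3(BJ)/def2-SVP in the gas phase that comes to 0.7 kcal/mol.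

The structures now stay as they are, and only the level at which their energies are taken changes. Four single-point levels remain: two that share a functional and differ in basis set, then two others that share a basis set.

Take the first of the pair that shares a functional. Here the calculation shows a 19.1 kcal/mol barrier above the reactant at its lowest located minimum, in electronic energy at M06-2X/6-31G(d)//B3LYP-D3(BJ)/def2-SVP in the gas phase. With it comes a reaction energy between the reactant and the product, each at its lowest located minimum, in electronic energy at M06-2X/6-31G(d)//B3LYP-D3(BJ)/def2-SVP in the gas phase that comes to 1.2 kcal/mol. From B3LYP-D3(BJ)/def2-SVP to M06-2X/6-31G(d)//B3LYP-D3(BJ)/def2-SVP the barrier, counted from the reactant at its lowest located minimum, rises by 5.3 kcal/mol; both barriers are in electronic energy in the gas phase.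

What does the other basis set give? The barrier is now an 18.1 kcal/mol barrier above the reactant at its lowest located minimum, in electronic energy at M06-2X/6-311+G(d,p)//B3LYP-D3(BJ)/def2-SVP in the gas phase, and the step has a reaction energy between the reactant and the product, each at its lowest located minimum, in electronic energy at M06-2X/6-311+G(d,p)//B3LYP-D3(BJ)/def2-SVP in the gas phase that comes to 0.8 kcal/mol. From B3LYP-D3(BJ)/def2-SVP to M06-2X/6-311+G(d,p)//B3LYP-D3(BJ)/def2-SVP the barrier, counted from the reactant at its lowest located minimum, rises by 4.3 kcal/mol; both barriers are in electronic energy in the gas phase.

Now the pair that shares a basis set. One of the two yields a 17.8 kcal/mol barrier above the reactant at its lowest located minimum, in electronic energy at ωB97X-D/def2-TZVP//B3LYP-D3(BJ)/def2-SVP in the gas phase, together with a reaction energy between the reactant and the product, each at its lowest located minimum, in electronic energy at ωB97X-D/def2-TZVP//B3LYP-D3(BJ)/def2-SVP in the gas phase that comes to 1.9 kcal/mol. From B3LYP-D3(BJ)/def2-SVP to ωB97X-D/def2-TZVP//B3LYP-D3(BJ)/def2-SVP the barrier, counted from the reactant at its lowest located minimum, rises by 4.0 kcal/mol; both barriers are in electronic energy in the gas phase.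

That leaves one level. The step comes out with a 16.6 kcal/mol barrier above the reactant at its lowest located minimum, in electronic energy at ωB97M-V/def2-TZVP//B3LYP-D3(BJ)/def2-SVP in the gas phase, and its energy balance is a reaction energy between the reactant and the product, each at its lowest located minimum, in electronic energy at ωB97M-V/def2-TZVP//B3LYP-D3(BJ)/def2-SVP in the gas phase that comes to 1.2 kcal/mol. From B3LYP-D3(BJ)/def2-SVP to ωB97M-V/def2-TZVP//B3LYP-D3(BJ)/def2-SVP the barrier, counted from the reactant at its lowest located minimum, rises by 2.8 kcal/mol; both barriers are in electronic energy in the gas phase.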